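What actually changes in this step, and how high is the climb: `C[N+:6]([B-:2](F)(F)[CH2:5][C:9](c1cc(F)cc(F)c1)=[CH2:1])=[CH2:4]>>C[N:6]([B:2](F)F)[CH2:4][CH2:1][C:9](c1cc(F)cc(F)c1)=[CH2:5]`?

Start with what stands on the reacting atoms. C4 is a methylene end, double-bonded to N6, and N6 also carries a methyl group and B2. N6 bears a formal positive charge and B2 a formal negative one. B2 carries two fluorines and C5. C5 is a methylene joined to C9, and C9 carries a phenyl ring with two fluorines on it. C9 is also double-bonded to C1, the other methylene end.

The step drawn here, read from left to right, is a transfer of the allyl group from boron to the imine carbon within the adduct of an allylborane with an imine, over a ring of six, giving an aminoborane.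

Now compare the two sides of the drawing. C1-C4 forms and C5-B2 breaks. In the same step, C9-C5 rises to a double bond, while C1-C9 and N6-C4 each drop to a single bond. On the right, neither N6 nor B2 bears a formal charge.

That leaves three questions. How long are the forming and breaking bonds at the saddle point? How far has each one come? Where between reactant and product does the saddle point lie?

At the saddle point the reacting atoms form a ring of six atoms, in a boat shape. The optimised structure has C1-C4 at 2.11 Å and C5-B2 at 1.86 Å at the transition state. For comparison, the ends of the path have C5-B2 measuring 1.63 Å at the reactant end of the path and C1-C4 measuring 1.54 Å at the product end of the path.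

For the progress of each bond we need a scale, and here bond orders are Wiberg bond orders in the IAO basis and charges are IAO charges, at B3LYP-D3(BJ)/def2-SVP. The saddle point carries a bond order of 0.46 for C1-C4 at the transition state and a bond order of 0.56 for C5-B2. On that scale, C1-C4 has covered 46% of the way to its product bond order, and C5-B2 has covered 36% of the way to its product bond order.

What about the bonds around them? The allyl carbons show a bond order of 1.30 for C9-C5 and a bond order of 1.39 for C1-C9. On the nitrogen side, the structure has a bond order of 1.41 for N6-C4 and a bond order of 0.88 for B2-N6.

So where does the saddle point lie? On average the two forming and breaking bonds stand at 41% of their change in bond order, and this is a central transition state. The path runs in one stage, with a synchronicity of 0.87 at the transition state.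

Which motion carries the molecule across? The saddle point has a single imaginary frequency of 434i cm-1. Of the stretching of the two forming and breaking bonds in the imaginary mode, C1-C4 makes up 63%.

Now for the climb itself. Unless something else is named, barriers are counted from the reactant at its lowest located minimum and given in electronic energy, in the gas phase, at ωB97M-V/def2-TZVP//B3LYP-D3(BJ)/def2-SVP. The calculation gives a barrier of 17.5 kcal/mol at ωB97M-V/def2-TZVP//B3LYP-D3(BJ)/def2-SVP in the gas phase, in electronic energy, above the reactant at its lowest located minimum.

And where does the step end? The path closes at the aminoborane, with a reaction energy of -24.2 kcal/mol at ωB97M-V/def2-TZVP//B3LYP-D3(BJ)/def2-SVP in the gas phase, in electronic energy, between the reactant and the product, each at its lowest located minimum.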